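A: Begin at the reactant end, with every bond still as drawn. The reactant is `N[c:6]1[cH:7][c:2](O)[nH][c:8]1O`, a ring of five atoms: the ring nitrogen, C2, C7, C6 and C8. C2 and C8 each bear a hydroxyl group and both are joined to the ring nitrogen. C6 bears the amino group and C7 carries a hydrogen.

B: And the product?

A: It is `N[C:6]1=[CH:7][C:2]2(O)N[C:8]12O`. One bond forms, C8-C2, across the ring between the two carbons next to nitrogen. That closes a ring of three atoms, nitrogen, C2 and C8, which shares the new bond with a ring of four atoms, C2, C7, C6 and C8.

B: What happens to the other carbon-carbon bonds?

A: In the product drawing C6-C7 rises to a double bond. C8-C6 drops to a single bond, and C2-C7 drops to a single bond as well. No bond breaks.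

B: Then my questions are these. How high is the barrier? Where on the path does the transition state lie? How long is C8-C2 at points on either side of it?

A: We need conventions to read the numbers. For the bonding measures, charges are IAO charges and bond orders are Wiberg bond orders in the IAO basis. For the energies, barriers are counted from the minimum at the reactant end of the path; unless something else is named they are given in electronic energy, in the gas phase, at B3LYP-D3(BJ)/def2-SVP.

B: Take a point on the reactant side of the stretch. Look at the two hydroxyl-bearing carbons and the distance between them.

A: In the calculation, 24% into the stretch of the path in which the bonds change, the electronic energy at B3LYP-D3(BJ)/def2-SVP in the gas phase stands at 82.4 kcal/mol above the minimum at the reactant end of the path; C8-C2 is 2.12 Å long (bond order 0.29).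

B: Now the location of the saddle point itself.

A: On that, the transition state lies at 58% of the stretch of the path in which the bonds change. As a verdict on its position, judged by how far the bond changes have come, the transition state is central.

B: Is there any intermediate stop between the two ends?

A: The computed profile settles that: the path runs in one stage.

B: Then give me the top of that profile.

A: The saddle point corresponds to a barrier of 84.1 kcal/mol in electronic energy above the minimum at the reactant end of the path at B3LYP-D3(BJ)/def2-SVP in the gas phase. A single-point energy on the same geometries yields a barrier of 82.5 kcal/mol in electronic energy above the minimum at the reactant end of the path at ωB97M-V/def2-TZVP//B3LYP-D3(BJ)/def2-SVP in the gas phase.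

B: What remains is the product side. Look again at the same pair of carbons, now beyond the saddle point, and at the energy there.

A: On that side, 74% into the stretch of the path in which the bonds change, the electronic energy at B3LYP-D3(BJ)/def2-SVP in the gas phase stands at 82.8 kcal/mol above the minimum at the reactant end of the path; C8-C2 is 1.72 Å long (bond order 0.71).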